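In the step `C/[N+:5]([CH2-:4])=[CH:3]/C#N.CC(=O)[C:2]#[CH:8]>>CC(=O)[C:2]1=[CH:8][C@H:3](C#N)[N:5](C)[CH2:4]1`, which bonds are made, which are lost, and what is each molecule on the two sides?

As drawn, from left to right, this step is a 1,3-dipolar cycloaddition of an azomethine ylide to an alkyne.

Two bonds have to be made, C3-C8 and C4-C2, and the drawing has no pair of atoms that comes apart. On the left stands the ylide: N5 carries a positive formal charge, a methyl group, a double bond to C3 and a single bond to C4, the methylene end with the negative formal charge. C3 holds one hydrogen and the cyano group. The partner is a four-carbon alkyne: C8 is the terminal carbon with its one hydrogen, and C2 carries the acetyl group. On the right stands one neutral molecule with a five-membered ring of C2, C8, C3, N5 and C4. C3-C8 joins the cyano-bearing carbon to the terminal alkyne carbon, and C4-C2 joins the methylene end to the acetyl-bearing carbon. C8-C2, a triple bond on the left, is a double bond in the ring. The carbon-nitrogen double bond of the ylide is a single bond in the ring. N5 is now a neutral ring amine, and C3, with its hydrogen, cyano group, N5 and C8, is a stereocentre of the configuration drawn.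

Electronic energies in the gas phase are used throughout; the geometries come from B3LYP-D3(BJ)/def2-SVP and stay the same at both levels; each reaction energy is taken between the separate, relaxed molecules of the two sides. At M06-2X/def2-TZVP this step's reaction energy is -76.0 kcal/mol; at ωB97M-V/def2-TZVP it is -80.6 kcal/mol, a shift of -4.6 kcal/mol. Within the class, over 482 counted steps, shifts run from -6.7 kcal/mol to -4.3 kcal/mol in eight cases of ten, with a median of -5.5 kcal/mol; among those counted, this step lies inside that span. For a further step of this class, the reaction energy at ωB97M-V/def2-TZVP is estimated as the one at M06-2X/def2-TZVP less 5.5 kcal/mol, usually to within 1.2 kcal/mol (how far that span reaches from its median); the margin tells how well the one level can stand in for the other in this class, not how accurate either is. Worked on this step, -76.0 kcal/mol less 5.5 kcal/mol makes -81.5 kcal/mol, against -80.6 kcal/mol at ωB97M-V/def2-TZVP; the difference, 0.9 kcal/mol, is inside the margin.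

How often such an estimate holds was counted on some computed cases of the class; for further cases it may hold less often.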